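A: Begin with what the forecaster could see: the two drawn structures, the list of bonds that change, the method and the medium. No energy, no geometry and no bond order of the calculation was in view.

B: Then let us read the same structures. What is the starting material?

A: It is `C#[C:2][O:4]C/[C:8](C)=[CH:6]/O`. C2 is the alkyne carbon that carries O4. From O4 a methylene group runs on to C8, which bears a methyl group and is double-bonded to C6. C6 carries the hydroxyl group.

B: And the product?

A: It is `C#[C:2][CH:6](O)[C:8]1(C)C[O:4]1`. C6-C2 forms, C8-O4 forms and O4-C2 breaks. O4, C8 and the methylene carbon end up in a three-membered ring, while the ethynyl group now hangs on C6. C8-C6 drops to a single bond.

B: So the reacting atoms C2, O4, C8 and C6 form a ring of four atoms. How did the forecaster reason from there?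

A: The forecaster pictured a single concerted shift of oxygen within that small array and expected such a shift to be costly. It reasoned, mistakenly, that the hydroxyl group should make C6 a good nucleophile toward C2; in an enol the nucleophilic carbon is the far one, here C8. It thought that the methyl group would steady positive character on C8 as O4 swings over. On that reasoning, the forecaster judged that these helpers would soften the cost somewhat, but that making the small oxygen ring should still demand a high climb.

B: And the geometry?

A: The forecaster pictured O4 in transit between the two carbons. It expected O4-C2 to be stretched but not gone, and it expected C8-O4 to be still long. The forecaster concluded that the saddle point should sit midway along the path.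

B: Now the calculation. Which geometry does the saddle point have?

A: Take the new carbon-carbon contact to begin with: the optimised structure has C6-C2 at 1.54 Å at the transition state, against C6-C2 at 1.47 Å at the product end of the path.

B: And the oxygen, on the side where it arrives?

A: There the saddle point shows C8-O4 at 1.84 Å at the transition state. The forecast of 2.05 Å for C8-O4 is 0.21 Å longer than the calculated value.

B: On the side where it departs?

A: That bond starts from O4-C2 at 1.30 Å at the reactant end of the path, and the computed saddle point has O4-C2 at 1.60 Å at the transition state. For this distance, the forecast of 1.85 Å for O4-C2 is 0.25 Å longer than the calculated value.

B: Lengths are one measure. How far have the bonds come electronically?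

A: A word on terms: by bond order is meant the Wiberg bond order in the IAO basis, by charge the IAO charge, at B3LYP-D3(BJ)/def2-SVP. On that measure C6-C2 stands at 88% of its change in bond order at the transition state. For the oxygen, C8-O4 stands at 51% of its change in bond order, and O4-C2 stands at 45% of its change in bond order.

B: What does that mean for the sequence along the path?

A: Along the path C6-C2 changes before C8-O4, and along the path C6-C2 changes before O4-C2. As to the oxygen's two bonds, along the path C8-O4 and O4-C2 change together. The path runs in one stage.

B: What moves in the imaginary mode, then?

A: The mode has a single imaginary frequency of 651i cm-1. Of the stretching of the three forming and breaking bonds in the imaginary mode, C6-C2 makes up 4%; the oxygen carries the motion, for of the stretching of the three forming and breaking bonds in the imaginary mode, C8-O4 makes up 51%.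

B: Does charge shift on C8?

A: The calculation finds a charge of -0.07 e on C8 at the reactant end of the path and a charge of 0.19 e on C8 at the transition state.

B: Where on the path does the saddle point lie overall?

A: The three forming and breaking bonds have made 61% of their change in bond order on average. The blind forecast that the transition state would be central does not hold: the saddle point is late.

B: That leaves the energies. By which convention?

A: For the energies, what follows is electronic energy at M06-2X/def2-TZVP on geometries from B3LYP-D3(BJ)/def2-SVP in the gas phase wherever nothing else is named, with each barrier counted from the minimum at the reactant end of the path. The two ends are linked by a reaction energy of -2.4 kcal/mol in electronic energy between the minima at the two ends of the path at M06-2X/def2-TZVP//B3LYP-D3(BJ)/def2-SVP in the gas phase.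

B: And how high is the climb?

A: The four-atom saddle point stands on a barrier of 75.1 kcal/mol in electronic energy above the minimum at the reactant end of the path at M06-2X/def2-TZVP//B3LYP-D3(BJ)/def2-SVP in the gas phase. The blind forecast of 44.0 kcal/mol for the barrier in electronic energy above the minimum at the reactant end of the path at M06-2X/def2-TZVP//B3LYP-D3(BJ)/def2-SVP in the gas phase lies 31.1 kcal/mol under the calculated value.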